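Notes to self on the cycloaddition `CS[c:7]1o[cH:1][cH:5][cH:3]1.NC(=O)[CH:6]=[CH2:4]>>CS[C@@:7]12O[C@@H:1]([CH:5]=[CH:3]1)[CH2:4][C@@H:6]2C(N)=O`.

Reading the drawn structures: the diene partner is the furan `CS[c:7]1o[cH:1][cH:5][cH:3]1`. C7 carries the methylthio group and is bonded to the ring oxygen; C1 is the other carbon next to that oxygen and carries a hydrogen. C3 and C5 are the two remaining ring carbons. The alkene partner is `NC(=O)[CH:6]=[CH2:4]`: C6 bears the primary amide group, C4 is the plain methylene end.

In the product `CS[C@@:7]12O[C@@H:1]([CH:5]=[CH:3]1)[CH2:4][C@@H:6]2C(N)=O` two bonds are new. C7-C6 forms, which puts the sulfur-bearing carbon next to the amide-bearing carbon. C1-C4 forms at the other side. C7-C3 drops to a single bond, C5-C1 drops to a single bond, and C6-C4 drops to a single bond as well, while C3-C5 rises to a double bond. The oxygen ends up as a bridge between C7 and C1.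

At the saddle point the reacting atoms form a ring of six atoms; the approach is exo and the amide-bearing alkene is s-cis. The saddle point and the minima on both sides were optimised at B3LYP-D3(BJ)/def2-SVP in the gas phase; each other level is a single point on those structures.

Questions for these notes: how high is the barrier at the level of the geometries, what does each other level give for it, and what for the reaction energy?

Convention before any energy: barriers are counted from the separated molecules; unless something else is named they are given in electronic energy, in the gas phase, at B3LYP-D3(BJ)/def2-SVP.

Barriers, one functional after the other: keeping the structures of the saddle point and of the minima on both sides as B3LYP-D3(BJ)/def2-SVP gave them, the barrier in electronic energy above the separated molecules in the gas phase is 11.8 kcal/mol at B3LYP-D3(BJ)/def2-SVP, 12.1 kcal/mol at B3LYP-D3(BJ)/6-31G(d), 8.7 kcal/mol at PBE0-D3(BJ)/def2-SVP and 12.4 kcal/mol at PBE0-D3(BJ)/def2-TZVP.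

Reaction energies in the same order. The geometry's own level yields a reaction energy of -13.5 kcal/mol in electronic energy between the separate, relaxed molecules of the two sides at B3LYP-D3(BJ)/def2-SVP in the gas phase. Next I have a reaction energy of -15.1 kcal/mol in electronic energy between the separate, relaxed molecules of the two sides at B3LYP-D3(BJ)/6-31G(d)//B3LYP-D3(BJ)/def2-SVP in the gas phase. Then comes a reaction energy of -22.5 kcal/mol in electronic energy between the separate, relaxed molecules of the two sides at PBE0-D3(BJ)/def2-SVP//B3LYP-D3(BJ)/def2-SVP in the gas phase. The remaining entry is a reaction energy of -17.1 kcal/mol in electronic energy between the separate, relaxed molecules of the two sides at PBE0-D3(BJ)/def2-TZVP//B3LYP-D3(BJ)/def2-SVP in the gas phase.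

Now the shifts of the barrier against the geometry's own level, same order again. To start, going from B3LYP-D3(BJ)/def2-SVP to B3LYP-D3(BJ)/6-31G(d)//B3LYP-D3(BJ)/def2-SVP, in electronic energy in the gas phase, moves the barrier, counted from the separated molecules, by 0.3 kcal/mol, which counts as about the same. Changing the functional and keeping the basis set, going from B3LYP-D3(BJ)/def2-SVP to PBE0-D3(BJ)/def2-SVP//B3LYP-D3(BJ)/def2-SVP, in electronic energy in the gas phase, lowers the barrier, counted from the separated molecules, by 3.1 kcal/mol. And for the remaining level, going from B3LYP-D3(BJ)/def2-SVP to PBE0-D3(BJ)/def2-TZVP//B3LYP-D3(BJ)/def2-SVP, in electronic energy in the gas phase, moves the barrier, counted from the separated molecules, by 0.6 kcal/mol, which counts as about the same.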